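`CO[C:4]1=[C:1](O[Si](C)(C)C)[CH2:5][C:8](=O)[O:9][CH2:6]1>>CO[C:4]([C:1](O[Si](C)(C)C)=[CH2:5])=[CH2:6].O=[C:8]=[O:9]`

`CO[C:4]1=[C:1](C2CCC2)[CH2:5][C:8](=O)[O:9][CH2:6]1>>CO[C:4]([C:1](C1CCC1)=[CH2:5])=[CH2:6].O=[C:8]=[O:9]`

The pair shown is made of two reactions of a single class: each time, from left to right as drawn, a retro-hetero-Diels-Alder loss of carbon dioxide from a 3,6-dihydro-2-pyranone to a diene.

Both the trimethylsiloxy member and the cyclobutyl member have a single molecule on the left-hand side, a six-membered ring with one oxygen atom in the ring, and two molecules on the right-hand side. The ring atoms, in sequence, are C4, C1, C5, C8, O9 and C6, with a double bond between C4 and C1, a methoxy group on C4 and a carbonyl oxygen on C8. The right-hand side holds an open-chain diene, with C5 and C6 as its methylene ends, and carbon dioxide, made up of C8, O9 and the carbonyl oxygen. Gone from the right-hand side are C5-C8 and C6-O9. New there are the double bonds C1-C5, C4-C6 and C8-O9, each drawn single on the left-hand side, while C1-C4, drawn double on the left-hand side, is single. The one group changed stands on C1, an atom whose bonds change, on both sides: a trimethylsiloxy group, bonded through its oxygen, in the trimethylsiloxy member, and a cyclobutyl ring, bonded through a ring carbon, in the cyclobutyl member. On the left-hand side it is next to C5, an end of C5-C8; on the right-hand side C1 is an inner carbon of the diene, between C4 and C5.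

Only the kind of energy changes; level and medium stay B3LYP-D3(BJ)/def2-SVP and the gas phase; lower means further towards the negative; at 1.0 kcal/mol or less apart, two reaction energies are too close to call; one definition serves both members: right-hand side less left-hand side, taken between the separate, relaxed molecules of the two sides; the same structures, optimised at B3LYP-D3(BJ)/def2-SVP, are used for both kinds of energy, and the harmonic frequencies come from that level; free energy is meant at 298.15 K, with each molecule as an ideal gas at 1 atm; where one molecule becomes two, vibration is traded for the free motion of a further molecule, and the entropy so gained puts the reaction energy in free energy below the electronic one.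

The trimethylsiloxy member has a reaction energy of -2.1 kcal/mol in electronic energy, the cyclobutyl member one of -1.2 kcal/mol: too close to call, the difference being 0.9 kcal/mol.

The trimethylsiloxy member's reaction energy in free energy amounts to -16.1 kcal/mol, the cyclobutyl member's to -14.5 kcal/mol: a difference of 1.6 kcal/mol, and the trimethylsiloxy member lies lower.

The difference, the cyclobutyl member's reaction energy less the trimethylsiloxy member's, is itself a reaction energy: that of a formal exchange, the cyclobutyl member's reaction run forwards and the trimethylsiloxy member's run backwards.

Between electronic energy and free energy the shifts in reaction energy are -14.0 kcal/mol for the trimethylsiloxy member, -13.3 kcal/mol for the cyclobutyl member; with its sign, the difference is +0.9 kcal/mol before and +1.6 kcal/mol after the change, 0.7 kcal/mol apart.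

The count for this class covers 300 pairs built from 247 reactions: a reaction energy shifts by 14.4 kcal/mol in the median, a difference by 0.5 kcal/mol (sizes only); eight in ten differences change by 1.2 kcal/mol at most; of 215 pairs with a lower member in electronic energy, that member is still the lower in free energy in 176, the other one in 1, and the call is too close in 38; this pair is one of the pairs counted for the class.

On a further pair from this class, the difference in electronic energy is kept as the estimate in free energy, with 1.2 kcal/mol either way covering eight cases out of ten; the ranking is kept in 176 of 215 ranked pairs; one reaction energy alone shifts by 14.4 kcal/mol in the median, at least double the 0.5 kcal/mol of a difference; the accuracy of the harmonic treatment is not what these counts test.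

For this pair the rule is off by 0.7 kcal/mol, a miss within the 1.2 kcal/mol that covers eight pairs in ten; in electronic energy no lower member can be named, while in free energy the trimethylsiloxy member lies lower.

How often such an estimate holds was counted on some computed cases of the class; for further cases it may hold less often.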